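What can be read off the drawings before any energy is asked for? In the diene `Br[C:7]([CH:2]=[CH2:8])=[CH2:6]` the bromine sits on C7, an inner carbon, and the two methylene ends are C8 and C6. In the partner `O=C/[CH:9]=[CH:3]/C(F)(F)F` the aldehyde group hangs on C9 and the trifluoromethyl group on C3. The product `O=C[C@H:9]1[CH2:8][CH:2]=[C:7](Br)[CH2:6][C@@H:3]1C(F)(F)F` is a cyclohexene. The new bonds are C8-C9 and C6-C3. At the transition state the reacting atoms form a ring of six, in the endo shape, with the aldehyde carbonyl group s-cis to the reacting double bond beside it.

How high should the climb be? The forecaster reasoned that the aldehyde and trifluoromethyl groups both pull electron density from the double bond of the enal and should make it a good acceptor. It thought the bromine would leave the diene not especially rich in electrons, and that it would hinder little from its inner position. The forecaster concluded that the barrier would lie below that of a plain diene with a plain alkene. For the reaction energy, the forecaster argued that two pi bonds traded for two sigma bonds should pay back amply, and that the substituents would change this little.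

Before a number means anything its convention has to be known: the level is ωB97M-V/def2-TZVP//B3LYP-D3(BJ)/def2-SVP in the gas phase and the energies are given in electronic energy, unless something else is named; a barrier is counted from the separated molecules. With that fixed, the saddle point stands at a barrier of 14.4 kcal/mol in electronic energy above the separated molecules at ωB97M-V/def2-TZVP//B3LYP-D3(BJ)/def2-SVP in the gas phase. On the height of the climb, the blind forecast of 17.5 kcal/mol for the barrier in electronic energy above the separated molecules at ωB97M-V/def2-TZVP//B3LYP-D3(BJ)/def2-SVP in the gas phase lies 3.1 kcal/mol over the calculated value. The product side is answered by a reaction energy of -50.7 kcal/mol in electronic energy between the separate, relaxed molecules of the two sides at ωB97M-V/def2-TZVP//B3LYP-D3(BJ)/def2-SVP in the gas phase. The blind forecast of -40.0 kcal/mol for the reaction energy in electronic energy between the separate, relaxed molecules of the two sides at ωB97M-V/def2-TZVP//B3LYP-D3(BJ)/def2-SVP in the gas phase lies 10.7 kcal/mol over the calculated value.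

From where else can one count? The two partners form a complex, and from that zero the calculation finds a barrier of 15.8 kcal/mol in electronic energy above the complex of the two partners at ωB97M-V/def2-TZVP//B3LYP-D3(BJ)/def2-SVP in the gas phase. At the level of the geometry itself, counted from the complex of the two partners the barrier in electronic energy at B3LYP-D3(BJ)/def2-SVP in the gas phase is 3.4 kcal/mol higher than counted from the separated molecules. Keep basis-set superposition in mind: with a double-zeta basis, partners that sit close use each other's basis functions, so the complex and the saddle point both come out a few kcal/mol too low relative to the separated molecules.

What does the choice of level do on the same geometries? Side by side, on the geometries optimised at B3LYP-D3(BJ)/def2-SVP, the saddle point's and those of the minima on both sides, the barrier in electronic energy above the separated molecules in the gas phase comes to 6.6 kcal/mol at B3LYP-D3(BJ)/def2-SVP, 11.8 kcal/mol at B3LYP-D3(BJ)/def2-TZVP, 10.8 kcal/mol at ωB97X-D/def2-SVP, 15.5 kcal/mol at ωB97X-D/def2-TZVP and 14.4 kcal/mol at ωB97M-V/def2-TZVP. Does a surrounding medium matter for this saddle point? For acetonitrile, going from the gas phase to the SMD (solvation model based on density) continuum model of acetonitrile at B3LYP-D3(BJ)/def2-SVP, in electronic energy, moves the barrier, counted from the separated molecules, by 0.1 kcal/mol, which counts as about the same. For toluene, going from the gas phase to the SMD (solvation model based on density) continuum model of toluene at B3LYP-D3(BJ)/def2-SVP, in electronic energy, moves the barrier, counted from the separated molecules, by 0.4 kcal/mol, which counts as about the same.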